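`CC(=O)N(C)c1ccc([C:7]2=[CH:1][C:10](=[O:3])[C:4](=[O:2])[O:6]2)cc1`

The bonds that have to be broken are O6-C4 and C4-C10 in `CC(=O)N(C)c1ccc([C:7]2=[CH:1][C:10](=[O:3])[C:4](=[O:2])[O:6]2)cc1>>CC(=O)N(C)c1ccc([C:7]([CH:1]=[C:10]=[O:3])=[O:6])cc1.[C-:4]#[O+:2]`. The step drawn here, read from left to right, is a loss of carbon monoxide from a furan-2,3-dione to an alpha-oxoketene. The reactant is a single molecule built on a five-membered ring of four carbons and one oxygen, and that ring holds a carbon-carbon double bond and two adjacent carbonyl groups, a ketone and a lactone. C4 is the lactone carbon, and its three partners in the drawing are O6, C10 and the carbonyl oxygen O2. With O6-C4 and C4-C10 broken, C4 stays bonded to O2 alone. These two atoms form the smaller product, carbon monoxide, drawn with a triple bond between them, a formal negative charge on C4 and a formal positive charge on O2. The larger product is an open chain. In it, O6-C7 rises to a double bond and C7 becomes a ketone carbon. C1-C7 drops to a single bond, and C10-C1 rises to a double bond. C10 is the central carbon of the ketene unit, doubly bonded to both C1 and O3. Every double bond of this chain lies between atoms that are already joined in the reactant. C1 carries a single hydrogen. C7 carries a benzene ring, and the para position of that ring holds an amide nitrogen with a methyl and an acetyl group. In this class one molecule becomes two; a reaction energy here is the product side's energy less the reactant side's, taken between the separate, relaxed molecules of the two sides; the geometries, the harmonic frequencies and the energies all come from one level, B3LYP-D3(BJ)/def2-SVP in the gas phase; each species counts as an ideal gas at 1 atm, 298.15 K. The correction of this step is -16.4 kcal/mol: its reaction energy is 22.5 kcal/mol in electronic energy and 6.1 kcal/mol in free energy. By itself the entropy term is -13.6 kcal/mol: each of the two products has translation and rotation of its own, where the one reactant had a single share; zero-point energy and thermal enthalpy make up the other -2.8 kcal/mol of the correction. Over all 8,144 computed steps in which one molecule becomes two, whatever their class, none larger than 24 non-hydrogen atoms, the median correction is -15.1 kcal/mol, four in five from -17.1 kcal/mol to -13.3 kcal/mol; without a class to go by, the estimate is the electronic reaction energy less 15.1 kcal/mol, give or take 2.0 kcal/mol. The margin is too narrow for some kinds of splitting, though, which take off about 18 kcal/mol. Set apart as this class, 350 counted steps show a median correction of -15.7 kcal/mol, with -16.2 kcal/mol to -14.9 kcal/mol for four in five; the step told here stands under that range. To estimate the reaction energy in free energy of a further step of this class, take 15.7 kcal/mol off its electronic reaction energy and allow 0.8 kcal/mol, that range's farthest reach from its median; a margin here is on the correction alone, not on the reaction energy's own accuracy. On this step the coarser rule gives 7.4 kcal/mol against 6.1 kcal/mol computed: 1.3 kcal/mol apart, inside the coarser rule's margin of 2.0 kcal/mol. The class's rule yields 22.5 kcal/mol less 15.7 kcal/mol, that is 6.8 kcal/mol, and leaves 0.7 kcal/mol to the computed 6.1 kcal/mol: inside the class's margin of 0.8 kcal/mol; here the class's rule comes nearer; since the class's margin is the longer side of the class's range, a step beyond the end nearer the median can still lie inside that margin. B3LYP-D3(BJ)/def2-SVP puts this step's electronic reaction energy too high: on the same geometries ωB97M-V/def2-TZVP gives +14.0 kcal/mol. In free energy that makes -2.4 kcal/mol, which is downhill, not uphill.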